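`CCC[C:7]#[N+:4][S-:6].COC(=O)[C:1]#[C:9]C(F)(F)F`

The bonds to be made are C7-C9 and S6-C1, and no bond is broken outright, in the reaction `CCC[C:7]#[N+:4][S-:6].COC(=O)[C:1]#[C:9]C(F)(F)F>>CCC[c:7]1[n:4][s:6][c:1](C(=O)OC)[c:9]1C(F)(F)F`. The step drawn here, read from left to right, is a 1,3-dipolar cycloaddition of a nitrile sulfide to an alkyne. The nitrile sulfide is a chain of three atoms, C7, N4 and S6. C7 carries the propyl group and is joined to N4 by a triple bond; N4 carries the positive formal charge, and S6, at the end of the chain, carries the negative formal charge and is bonded to N4 alone. The alkyne is internal, with C1 and C9 joined by a triple bond. C1 carries the methyl ester group, attached through its carbonyl carbon, and C9 carries the trifluoromethyl group. Neither alkyne carbon bears a hydrogen atom. The two ends of the alkyne differ, and so do the two ends of the three-atom chain, so two pairings of ends can be drawn. The pairing drawn here joins the sulfur end S6 to the ester-bearing C1, and the propyl-bearing C7 to the trifluoromethyl-bearing C9. The triple bonds C7-N4 and C9-C1 are the two bonds whose order changes, and each is drawn as a bond of the new ring on the product side. That ring is five-membered, closed through C7, N4, S6, C1 and C9, with no formal charges drawn. Geometries from B3LYP-D3(BJ)/def2-SVP; on them electronic energies in the gas phase, barriers from the complex of the two partners. The two molecules first bind to a complex that lies 12.4 kcal/mol below them at B3LYP-D3(BJ)/def2-SVP; the saddle point lies above that complex and 1.5 kcal/mol below the separated molecules: hence the barriers here count from the complex. One caution: in a basis of this size each partner borrows the other's basis functions once the two are close, which lowers the complex and the transition state by a few kcal/mol against the separated molecules (basis-set superposition). At B3LYP-D3(BJ)/def2-SVP this step's barrier is 10.9 kcal/mol, at B3LYP-D3(BJ)/def2-TZVP 10.0 kcal/mol: a move by -0.9 kcal/mol. For that change the class's median is +0.5 kcal/mol over 363 steps computed alike; eight of ten lie between -0.4 kcal/mol and +1.0 kcal/mol; this step lies under the lower end of that span. The class's median move, +0.5 kcal/mol, is small: what counts on a next step of this class computed alike is the allowance: the barrier at B3LYP-D3(BJ)/def2-SVP with the median added came within 0.9 kcal/mol of the barrier at B3LYP-D3(BJ)/def2-TZVP in eight of ten or more of these steps. On this step itself 10.9 kcal/mol with the median added gives 11.4 kcal/mol, 1.4 kcal/mol from the 10.0 kcal/mol at B3LYP-D3(BJ)/def2-TZVP: outside that allowance; with nothing added the two barriers lie 0.9 kcal/mol apart; this step is one of the 363 steps counted.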